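The reaction as drawn is `[n:9]1[c:2]([n:5][n:6][c:3](C)[n:8]1)-c1ccc(cc1)C(N[C@@](C)(C(=O)O)CCC(O)=O)=O.C1[C@@H]2CC[C@H]1[CH:11]=[CH:4]2>>C1[C@H]2CC[C@@H]1[C@H:4]1[C@@:2]3(c4ccc(C(N[C@](CCC(=O)O)(C(=O)O)C)=O)cc4)[N:5]=[N:6][C@@:3]([N:8]=[N:9]3)(C)[C@@H:11]21`. The substrate carries a six-membered ring made of C2, C3 and the four nitrogens N5, N6, N8 and N9. C2 bears a benzene ring with an amide at its para position, and C3 bears a methyl group. In the norbornene, C4 and C11 are joined by the double bond.

What changes between the two sides? C2-C4 and C3-C11 are new bonds, C4-C11 becomes single, and N8-N9 and N5-N6 rise to double bonds. All four nitrogens stay in the product.

Read left to right, the step is a cycloaddition of an alkene to a tetrazine, as far as the bicycle that still holds nitrogen.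

How high should the barrier be? The forecaster was given the drawings, the bonds that change, the method and what was asked, but no number. The forecaster reasoned that the four ring nitrogens lowered the empty orbital of the substrate. The forecaster expected the norbornene to have a raised filled orbital and to pay little in distortion. Those two features should make the step easy. The forecaster judged the para amide a mild activator of the ring and the methyl group a weak deactivator. The forecaster reasoned that attraction within the bound pair would add to the barrier in the gas phase. The forecaster concluded with a single figure for the barrier.

What should the two forming bonds look like at the transition state? The forecaster expected both to be long. The forecaster reasoned that C2 would lose conjugation with its aryl group on pyramidalizing. It expected C3 and its small methyl group to pyramidalize more easily. The forecaster expected C3-C11 to be slightly shorter than C2-C4. It thought the difference should be small because the two ends of the ring were electronically similar.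

Now the calculation. Behind both energies and geometries stands a neural network potential named OrbMol v2. The potential aims to copy ωB97M-V/def2-TZVPD. A small network taught on related steps at the potential's target DFT level corrected both geometries and energies. Barriers count from the complex of both partners, as gas-phase electronic energy.

How high is the climb? The calculation shows a barrier of 15.0 kcal/mol. The blind guess of 15.0 kcal/mol for the barrier proved right to the printed digit. A single conformer and arrangement of the partners was followed, and a lower one is not ruled out.

And the step as a whole? It comes with a -22.1 kcal/mol reaction energy between the minima at either end.

Where does the electron density go? The charges and the Wiberg bond orders stem from GFN2-xTB. The substrate has taken up electron density at the transition state, and the norbornene has given up electron density at the saddle point.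

How far have the bonds changed at the transition state? The two new bonds show a C2-C4 bond order of 0.27 at the saddle point and a C3-C11 bond order of 0.30. The bond between the two alkene carbons has a C4-C11 bond order of 1.52. Around C2 the ring has an N9-C2 bond order of 1.22 and a C2-N5 bond order of 1.25. Around C3 it has a C3-N8 bond order of 1.22 and a C3-N6 bond order of 1.25. Between the nitrogens the computation finds an N8-N9 bond order of 1.56 and an N5-N6 bond order of 1.51.

What remains is the length of the two new bonds. The product has C2-C4 measuring 1.56 Å at the path's product end and C3-C11 measuring 1.55 Å at the path's end. The optimised saddle point shows a C2-C4 separation of 2.19 Å. The guess of 2.28 Å for C2-C4 lay 0.09 Å too long.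

On the methyl side, the same structure shows C3-C11 of length 2.15 Å at the transition state. The forecast of 2.20 Å for C3-C11 ended up 0.05 Å too long.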